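On the left of `Clc1ccc([C:5]#[N+:3][S-:9])cc1.C[C:1]#[C:2]Br>>C[c:1]1[s:9][n:3][c:5](-c2ccc(Cl)cc2)[c:2]1Br`, a chlorophenyl ring sits on C5, which is triply bonded to N3, and N3 carries S9 with its formal negative charge. On the alkyne, C1 carries a methyl group and C2 a bromine atom.

Which bonds must form? As drawn, C5-C2 forms and S9-C1 forms. The product holds a ring of five atoms.

What kind of step joins these two molecules? The step drawn here, read from left to right, is a 1,3-dipolar cycloaddition of a nitrile sulfide to an alkyne.

How high should the barrier be? The forecaster reasoned that a fragile, high-energy dipole would reach an early transition state. It reasoned that the distortion cost would be low for a linear dipole and a linear alkyne. The forecaster expected the bromine to raise the barrier a little.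

How much energy should the step release? The forecaster reasoned that two weak pi bonds would be traded for two sigma bonds and a heterocycle. It expected a strongly downhill reaction.

Now for the calculation. Throughout, energies are given in electronic energy at ωB97M-V/def2-TZVP//B3LYP-D3(BJ)/def2-SVP in the gas phase, unless something else is named, and a barrier is counted from the separated molecules. The saddle point has a barrier of 12.5 kcal/mol in electronic energy above the separated molecules at ωB97M-V/def2-TZVP//B3LYP-D3(BJ)/def2-SVP in the gas phase. The blind forecast of 14.0 kcal/mol for the barrier in electronic energy above the separated molecules at ωB97M-V/def2-TZVP//B3LYP-D3(BJ)/def2-SVP in the gas phase lies 1.5 kcal/mol over the calculated value and counts as a hit.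

From where is that barrier counted? A second starting point brings a barrier of 19.0 kcal/mol in electronic energy above the complex of the two partners at ωB97M-V/def2-TZVP//B3LYP-D3(BJ)/def2-SVP in the gas phase. Counted from the complex of the two partners the barrier in electronic energy at B3LYP-D3(BJ)/def2-SVP in the gas phase is 8.1 kcal/mol higher than counted from the separated molecules. Keep basis-set superposition in mind: with a double-zeta basis, partners that sit close use each other's basis functions, so the complex and the saddle point both come out a few kcal/mol too low relative to the separated molecules.

What does the level of theory do to the same saddle point? With the saddle point and the minima on both sides kept as optimised at B3LYP-D3(BJ)/def2-SVP, the barrier in electronic energy above the separated molecules in the gas phase comes to 9.0 kcal/mol at B3LYP-D3(BJ)/def2-SVP, 18.3 kcal/mol at B3LYP/6-31G(d), 13.7 kcal/mol at M06-2X/6-31G(d), 13.2 kcal/mol at ωB97X-D/def2-SVP and 12.5 kcal/mol at ωB97M-V/def2-TZVP. Going from B3LYP-D3(BJ)/def2-SVP to B3LYP/6-31G(d)//B3LYP-D3(BJ)/def2-SVP, in electronic energy in the gas phase, raises the barrier, counted from the separated molecules, by 9.3 kcal/mol. Likewise, going from B3LYP-D3(BJ)/def2-SVP to M06-2X/6-31G(d)//B3LYP-D3(BJ)/def2-SVP, in electronic energy in the gas phase, raises the barrier, counted from the separated molecules, by 4.7 kcal/mol. In the same way, going from B3LYP-D3(BJ)/def2-SVP to ωB97X-D/def2-SVP//B3LYP-D3(BJ)/def2-SVP, in electronic energy in the gas phase, raises the barrier, counted from the separated molecules, by 4.2 kcal/mol.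

Where does the step lead? The step has a -89.6 kcal/mol reaction energy in electronic energy between the separate, relaxed molecules of the two sides at ωB97M-V/def2-TZVP//B3LYP-D3(BJ)/def2-SVP in the gas phase. The blind forecast of -72.0 kcal/mol for the reaction energy in electronic energy between the separate, relaxed molecules of the two sides at ωB97M-V/def2-TZVP//B3LYP-D3(BJ)/def2-SVP in the gas phase lies 17.6 kcal/mol over the calculated value. The path has a -83.1 kcal/mol reaction energy in electronic energy between the minima at the two ends of the path at ωB97M-V/def2-TZVP//B3LYP-D3(BJ)/def2-SVP in the gas phase. The same path shows a -73.7 kcal/mol reaction energy in electronic energy between the minima at the two ends of the path at B3LYP-D3(BJ)/def2-SVP in the gas phase.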